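The reaction as drawn is `[CH:1]#[N+:8][NH-:4].C[Si](C)(C)C[C:5]#[CH:3]>>C[Si](C)(C)C[c:5]1[cH:1][n:8][nH:4][cH:3]1`, and the groups on its reacting atoms can be read straight off it. As drawn, from left to right, this step is a 1,3-dipolar cycloaddition of a nitrile imine to an alkyne.

The left-hand molecule, `[CH:1]#[N+:8][NH-:4]`, carries nothing but hydrogen on its two ends: one hydrogen on C1 and one on N4. Between them stands N8, which bears no hydrogen and no group at all. The drawing gives N8 a positive formal charge and N4 a negative one. It joins C1 to N8 by a triple bond and N8 to N4 by a single bond.

The other molecule, `C[Si](C)(C)C[C:5]#[CH:3]`, is a terminal alkyne. Its end carbon, C3, bears one hydrogen. Its inner carbon, C5, bears a methylene group, and that methylene carries a silicon atom with three methyl groups on it. The silicon stands one carbon away from C5 and is attached to no reacting atom. Nothing else sits on the triple bond C5-C3. Neither molecule has a ring.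

Two bonds form, and both of them join the two molecules. C1-C5 forms between the carbon end of the nitrile imine and the substituted carbon of the alkyne. N4-C3 forms between the nitrogen end of the nitrile imine and the alkyne carbon that bears hydrogen. At the saddle point the five reacting atoms C1, N8, N4, C3 and C5 make up a ring of five atoms.

The product, `C[Si](C)(C)C[c:5]1[cH:1][n:8][nH:4][cH:3]1`, holds a new five-membered ring of three carbons and two neighbouring nitrogens, and the formal charges of the left side are gone. C1-N8 and C5-C3, triple bonds on the left, are now ring bonds. C5 keeps the methylene with its silicon group, C1, C3 and N4 keep one hydrogen each, and N8 still bears none.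

B3LYP-D3(BJ)/def2-SVP for energies, geometries and harmonic frequencies alike, ideal gases at 298.15 K and 1 atm each; in this class two molecules meet at the saddle point, and barriers count from the separated molecules. From electronic to Gibbs free energy a barrier adds three changes: zero-point energy, thermal enthalpy, and entropy times minus the temperature. In electronic energy 7.9 kcal/mol, in free energy 20.5 kcal/mol: this reaction's correction comes to +12.6 kcal/mol. The entropy term alone comes to +11.9 kcal/mol: at the saddle point two molecules move as one unit, and free motion has turned into vibration. Four in five of 108 counted reactions of the class show a correction from +11.3 kcal/mol to +13.9 kcal/mol, median +12.3 kcal/mol; here it lies inside that range. What to try on a further reaction of the class: add 12.3 kcal/mol, allow a margin of 1.6 kcal/mol; at least four cases in five stayed inside that. This reaction's own sum, 20.2 kcal/mol, misses the computed 20.5 kcal/mol by 0.3 kcal/mol: inside the margin.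

How often such an estimate holds was counted on some computed cases of the class; for further cases it may hold less often.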